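From `N#Cc1cccc([CH2:9][OH:3])c1.C[C:1](C(F)(F)F)=[O:5]>>N#Cc1cccc([CH:9]=[O:3])c1.C[C@H:1](C(F)(F)F)[OH:5]` the bonds to be made and broken can be read by their labels: H9-C1 and H3-O5 form, H9-C9 and O3-H3 break. As drawn, from left to right, this step is an uncatalysed transfer of two hydrogens from an alcohol to a carbonyl group. The alcohol is `N#Cc1cccc([CH2:9][OH:3])c1`, a benzene ring with a hydroxymethyl group and a cyano group in meta relation. C9 is the carbon of that hydroxymethyl group: it carries the ring, O3, H9 and one other, unnamed hydrogen. O3 is bonded to C9 and H3. The carbonyl partner is `C[C:1](=[O:5])C(F)(F)F`, a ketone. Its carbonyl carbon C1 carries a methyl group and a trifluoromethyl group, and O5 is double-bonded to C1 and carries no hydrogen. H9 passes from carbon to carbon, and H3 passes from oxygen to oxygen. C9-O3 rises to a double bond, and C1-O5 drops to a single bond. One product is `N#Cc1cccc([CH:9]=[O:3])c1`, an aromatic aldehyde, in which C9 carries the ring, O3 and the unnamed hydrogen. The other is `C[C@@H:1]([OH:5])C(F)(F)F`, an alcohol in which C1 has four different substituents: the methyl group, the trifluoromethyl group, the former H9 and O5, which now carries the former H3. Each of the four species is drawn neutral. The drawing shows one configuration at C1, a stereocentre in this product. All barriers rest on electronic energies from B3LYP-D3(BJ)/def2-SVP; barriers are heights above the separated molecules; nothing was optimised in a solvent model: the gas-phase geometries are kept, and the energy in such a model is computed on them as they are. In a conductor-like polarizable continuum model of acetonitrile this step's barrier is 17.6 kcal/mol; in the SMD (solvation model based on density) continuum model of acetonitrile it is 16.7 kcal/mol; the shift with the change of model is -0.9 kcal/mol. In the class as counted, 249 steps, a median shift of -0.8 kcal/mol is found, and a span of -1.0 kcal/mol to -0.5 kcal/mol for eight of ten; this step belongs to those counted and lies within that span. With a further step of the class in view, the barrier in the conductor-like model of acetonitrile less 0.8 kcal/mol serves as the estimate of the one in the SMD model of acetonitrile, plus or minus 0.3 kcal/mol, the farthest that the span runs from its median; that margin is on the change of model alone. On the present step 17.6 kcal/mol less 0.8 kcal/mol comes out at 16.8 kcal/mol; the barrier computed in the SMD model of acetonitrile is 16.7 kcal/mol, a distance of 0.1 kcal/mol, inside the margin; without the 0.8 kcal/mol of the rule the gap is 0.9 kcal/mol. On the same geometries the more reliable ωB97M-V/def2-TZVP puts this step's gas-phase barrier 9.8 kcal/mol higher than B3LYP-D3(BJ)/def2-SVP does.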